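Seen only as structures, `CO[CH2:4][B:9]1OCCO1.C[C:7](=[O:6])[OH:3]>>CO[CH3:4].C[C:7]([O:6][B:9]1OCCO1)=[O:3]` draws the eye to a boron atom with a carbon on it and to an acid beside it. As drawn, from left to right, this step is a protonolysis of a carbon-boron bond by a carboxylic acid through a six-membered ring. Partner A is `CO[CH2:4][B:9]1OCCO1`, which bears C4 and B9, and partner B is `C[C:7](=[O:6])[OH:3]`, which bears H3, O3, O6 and C7. In partner A, B9 is bound to the two oxygens of a five-membered ring and to C4, a methylene carbon that also carries a methoxy group. In partner B, C7 bears a methyl group, the hydroxyl oxygen O3 with its H3, and the carbonyl oxygen O6. Two bonds form, B9-O6 and C4-H3, and two break, B9-C4 and H3-O3.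

The forecaster pictured a dative contact from O6 to the Lewis-acidic boron that would organize the ring and loosen B9-C4. The proton from O3 should then quench the negative charge developing on C4. The forecaster argued that the methoxy group would offer a carbanion-like C4 no stabilization (probably a mistake, since an adjacent oxygen gives some by inductive withdrawal), and it reasoned that cleaving a carbon-boron bond at a primary alkyl carbon would be costly. The diol ring should temper the Lewis acidity of boron, and the acid should be only a moderate proton donor. The forecaster weighed these costs to arrive at a figure for the barrier. Because the carbon-boron cleavage should be the expensive part, the transition state should lie late along that coordinate. B9-C4 should be stretched well beyond its resting length, with B9-O6 largely formed. The proton transfer was thought to be the more facile component, so H3-O3 should be moderately elongated. The forecaster concluded that the transition state as a whole would be late.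

The level is ωB97M-V/def2-TZVP//B3LYP-D3(BJ)/def2-SVP in the gas phase and the energies are given in electronic energy with zero-point energy, unless something else is named; a barrier is counted from the complex of the two partners. On the frontier orbitals of the two partners, the gap from the HOMO of partner B to the LUMO of partner A at B3LYP-D3(BJ)/def2-SVP, 8.7 eV, is larger than the gap from the HOMO of partner A to the LUMO of partner B at B3LYP-D3(BJ)/def2-SVP, 6.7 eV. The calculation places the whole step at a reaction energy in electronic energy with zero-point energy between the minima at the two ends of the path at ωB97M-V/def2-TZVP//B3LYP-D3(BJ)/def2-SVP in the gas phase that comes to -19.4 kcal/mol. For the climb, it arrives at a barrier in electronic energy with zero-point energy above the complex of the two partners at ωB97M-V/def2-TZVP//B3LYP-D3(BJ)/def2-SVP in the gas phase that comes to 31.5 kcal/mol. The blind forecast of 33.0 kcal/mol for the barrier in electronic energy with zero-point energy above the complex of the two partners at ωB97M-V/def2-TZVP//B3LYP-D3(BJ)/def2-SVP in the gas phase came out 1.5 kcal/mol too high, which counts as a hit.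

For the carbon-boron bond, the optimised structures have B9-C4 at 1.59 Å at the reactant end of the path and B9-C4 at 1.88 Å at the transition state. The forecast of 2.10 Å for B9-C4 came out 0.22 Å too long. On the side of the proton, the path runs from H3-O3 at 0.98 Å at the reactant end of the path to H3-O3 at 1.28 Å at the transition state. The forecast of 1.30 Å for H3-O3 came out 0.02 Å too long, which counts as a hit. The new bonds appear at the saddle point as B9-O6 at 1.52 Å and C4-H3 at 1.35 Å. Next come B9-O6 at 1.38 Å at the product end of the path and C4-H3 at 1.10 Å.

By bond order is meant the Wiberg bond order in the IAO basis, by charge the IAO charge, at B3LYP-D3(BJ)/def2-SVP. The bond order of C4-H3 at the transition state, 0.37, is smaller than that of B9-O6, 0.74, and the bond order of H3-O3 at the transition state, 0.38, is smaller than that of B9-C4, 0.53. Inside the acid unit, the saddle point shows a bond order of 1.50 for O3-C7 at the transition state and a bond order of 1.30 for C7-O6. The carbonyl oxygen has a charge of -0.49 e on O6 at the reactant end of the path and a charge of -0.36 e on O6 at the transition state. Between the partners, partner B has given up 0.17 e of charge at the transition state, and partner A has taken up 0.17 e of charge at the transition state.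

What remains is the course of the path. The path has a single stage. Along the path B9-C4 lags behind B9-O6, and along the path B9-O6 changes before H3-O3. B9-O6 stands at 73% of its change in bond order at the transition state, and B9-C4 stands at 45% of its change in bond order. C4-H3 stands at 39% of its change in bond order, and H3-O3 stands at 51% of its change in bond order. On average the four forming and breaking bonds stand at 52% of their change in bond order. The blind forecast that the transition state would be late does not hold: this is a central transition state.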